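What can be read off the structures before any energy is asked for? The azide `COC[N:6]=[N+:4]=[N-:5]` carries a methoxymethyl group on N6; N4 is the central nitrogen with the positive formal charge, and N5 is the terminal nitrogen with the negative one. The alkyne `[CH:1]#[C:8]B(OC)OC` has a dimethoxyboryl group on C8, while C1 bears only a hydrogen. With labels the step is `COC[N:6]=[N+:4]=[N-:5].COB(OC)[C:8]#[CH:1]>>COC[n:6]1[n:4][n:5][c:8](B(OC)OC)[cH:1]1`. Two bonds form: N6-C1 is a new bond, and N5-C8 is a new bond. The substituted nitrogen thus joins the unsubstituted carbon, and the terminal nitrogen joins the carbon that holds boron. C1-C8, drawn triple in the alkyne, ends as a ring bond of the product `COCn1cc(B(OC)OC)nn1`, a triazole ring of five atoms. At the saddle point the reacting atoms form a ring of five atoms.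

What has to be fixed before a barrier means anything? The convention: the level is B3LYP-D3(BJ)/def2-SVP in the gas phase and the energies are given in electronic energy, unless something else is named; a barrier is counted from the complex of the two partners. The saddle point and the minima on both sides were optimised at that level, and every other level is a single point on those geometries.

How does the barrier answer when the level is exchanged? I take the levels by name, starting with the nearest relative of the geometry's own. Set against B3LYP-D3(BJ)/def2-SVP, B3LYP/6-31G(d)//B3LYP-D3(BJ)/def2-SVP moves the barrier, counted from the complex of the two partners, by 0.3 kcal/mol, which counts as about the same, both in electronic energy in the gas phase. Next the same name with the other basis set: set against B3LYP-D3(BJ)/def2-SVP, B3LYP-D3(BJ)/def2-TZVP//B3LYP-D3(BJ)/def2-SVP raises the barrier, counted from the complex of the two partners, by 1.9 kcal/mol, both in electronic energy in the gas phase. What of the three remaining levels? Set against B3LYP-D3(BJ)/def2-SVP, M06-2X/def2-TZVP//B3LYP-D3(BJ)/def2-SVP raises the barrier, counted from the complex of the two partners, by 5.5 kcal/mol, both in electronic energy in the gas phase. Set against B3LYP-D3(BJ)/def2-SVP, PBE0-D3(BJ)/def2-TZVP//B3LYP-D3(BJ)/def2-SVP moves the barrier, counted from the complex of the two partners, by 0.3 kcal/mol, which counts as about the same, both in electronic energy in the gas phase. Set against B3LYP-D3(BJ)/def2-SVP, ωB97X-D/def2-TZVP//B3LYP-D3(BJ)/def2-SVP raises the barrier, counted from the complex of the two partners, by 5.2 kcal/mol, both in electronic energy in the gas phase.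

And how high is the barrier itself at each level? In the same order, on the geometries optimised at B3LYP-D3(BJ)/def2-SVP, the saddle point's and those of the minima on both sides, the barrier in electronic energy above the complex of the two partners in the gas phase comes to 17.7 kcal/mol at B3LYP-D3(BJ)/def2-SVP, 17.9 kcal/mol at B3LYP/6-31G(d), 19.5 kcal/mol at B3LYP-D3(BJ)/def2-TZVP, 23.2 kcal/mol at M06-2X/def2-TZVP, 18.0 kcal/mol at PBE0-D3(BJ)/def2-TZVP and 22.9 kcal/mol at ωB97X-D/def2-TZVP.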